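On the alkene `O=C/[CH:9]=[CH:1]/c1ccco1`, the carbon C9 carries a carbonyl group and the carbon C1 carries a furan ring, and each of these two alkene carbons also bears one hydrogen. The partner `[CH:2]#[N+:4][S-:5]` has a hydrogen on its carbon C2, a positive formal charge on N4 and a negative formal charge on S5, with a triple bond drawn between C2 and N4. The product as drawn is `O=C[C@H:9]1[CH:2]=[N:4][S:5][C@@H:1]1c1ccco1`. Reading across, two bonds form, C2-C9 and S5-C1, and they close a five-membered ring of C1, C9, C2, N4 and S5, with the carbonyl group and the furan ring as substituents on neighbouring ring carbons. C9-C1 drops to a single bond, and C2-N4 is drawn double in the product. As drawn, from left to right, this step is a 1,3-dipolar cycloaddition of a nitrile sulfide to an alkene.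

The saddle point of this step and the minima on both sides were optimised at B3LYP-D3(BJ)/def2-SVP in the gas phase, and at the saddle point the carbonyl group is s-trans to the reacting C9-C1 double bond. Every other level in this discussion is a single point on those geometries. Three questions are open. How high is the barrier at each level? What does each change of level do to it, in which direction and by how much? And what becomes of the reaction energy? The answers concern this one saddle point and these four levels alone, and no level is named here as the right one.

Barriers are counted from the separated molecules; unless something else is named they are given in electronic energy, in the gas phase, at B3LYP-D3(BJ)/def2-SVP. What does the dispersion term do to the barrier? At B3LYP-D3(BJ)/def2-SVP, in electronic energy, the D3(BJ) dispersion term lowers the barrier, counted from the separated molecules, by 7.6 kcal/mol. And the next shift? Set against B3LYP-D3(BJ)/def2-SVP, B3LYP-D3(BJ)/6-31G(d)//B3LYP-D3(BJ)/def2-SVP moves the barrier, counted from the separated molecules, by 0.2 kcal/mol, which counts as about the same, both in electronic energy in the gas phase. And the last one? Set against B3LYP-D3(BJ)/def2-SVP, ωB97M-V/def2-TZVP//B3LYP-D3(BJ)/def2-SVP raises the barrier, counted from the separated molecules, by 4.7 kcal/mol, both in electronic energy in the gas phase.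

Now the barriers themselves, in the same order of levels. For the geometry's own level the calculation has a 2.2 kcal/mol barrier in electronic energy above the separated molecules at B3LYP-D3(BJ)/def2-SVP in the gas phase. Next comes a 9.7 kcal/mol barrier in electronic energy above the separated molecules at B3LYP/def2-SVP//B3LYP-D3(BJ)/def2-SVP in the gas phase. The second basis set brings a 2.0 kcal/mol barrier in electronic energy above the separated molecules at B3LYP-D3(BJ)/6-31G(d)//B3LYP-D3(BJ)/def2-SVP in the gas phase. The series closes with a 6.9 kcal/mol barrier in electronic energy above the separated molecules at ωB97M-V/def2-TZVP//B3LYP-D3(BJ)/def2-SVP in the gas phase.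

The reaction energies take the same order. The geometry's own level yields a reaction energy of -35.5 kcal/mol in electronic energy between the separate, relaxed molecules of the two sides at B3LYP-D3(BJ)/def2-SVP in the gas phase. Next comes a reaction energy of -27.7 kcal/mol in electronic energy between the separate, relaxed molecules of the two sides at B3LYP/def2-SVP//B3LYP-D3(BJ)/def2-SVP in the gas phase. The second basis set brings a reaction energy of -36.6 kcal/mol in electronic energy between the separate, relaxed molecules of the two sides at B3LYP-D3(BJ)/6-31G(d)//B3LYP-D3(BJ)/def2-SVP in the gas phase. The series closes with a reaction energy of -44.7 kcal/mol in electronic energy between the separate, relaxed molecules of the two sides at ωB97M-V/def2-TZVP//B3LYP-D3(BJ)/def2-SVP in the gas phase.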